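Start with the bonds to be made and broken, and read them off the drawing: `C[C:8](=[CH2:7])[C:5](F)=[CH2:2].c1coc(C[CH:4]=[O:6])n1>>C[C:8]1=[C:5](F)[CH2:2][O:6][C@@H:4](Cc2ncco2)[CH2:7]1`. Which bonds are new? C7-C4 forms and C2-O6 forms. And the bonds already there? C4-O6 drops to a single bond, C7-C8 drops to a single bond, C5-C2 drops to a single bond, and C8-C5 rises to a double bond. The step drawn here, read from left to right, is a hetero-Diels-Alder reaction of a diene with a heterodienophile. At the saddle point the reacting atoms form a ring of six atoms, and the shape is exo. Where was that structure found? The saddle point and the minima on both sides were optimised at B3LYP-D3(BJ)/def2-SVP, and every other level you meet today is a single point on those geometries. Two questions stay open for you. How high is the barrier at each level? And how far apart are the numbers?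

Let me fix the setting. The setting, unless another is named: electronic energy, B3LYP-D3(BJ)/def2-SVP, the gas phase, with a barrier measured from the separated molecules. Our reference from the calculation is a barrier of 18.2 kcal/mol in electronic energy above the separated molecules at B3LYP-D3(BJ)/def2-SVP in the gas phase. Now change the basis set alone, and you get a barrier of 17.6 kcal/mol in electronic energy above the separated molecules at B3LYP-D3(BJ)/6-31G(d)//B3LYP-D3(BJ)/def2-SVP in the gas phase. What comes next? Three levels that share one functional and differ in basis set. The first of them gives a barrier of 21.6 kcal/mol in electronic energy above the separated molecules at M06-2X/6-31G(d)//B3LYP-D3(BJ)/def2-SVP in the gas phase. The second gives a barrier of 24.2 kcal/mol in electronic energy above the separated molecules at M06-2X/6-311+G(d,p)//B3LYP-D3(BJ)/def2-SVP in the gas phase. The third gives a barrier of 25.8 kcal/mol in electronic energy above the separated molecules at M06-2X/def2-TZVP//B3LYP-D3(BJ)/def2-SVP in the gas phase. The remaining level puts a third functional on the reference basis set, and there you read a barrier of 21.4 kcal/mol in electronic energy above the separated molecules at ωB97X-D/def2-SVP//B3LYP-D3(BJ)/def2-SVP in the gas phase.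

What about the two ends of the step? Take the levels in the same order. The reference level has a reaction energy of -28.7 kcal/mol in electronic energy between the separate, relaxed molecules of the two sides at B3LYP-D3(BJ)/def2-SVP in the gas phase. With the basis set changed alone, you find a reaction energy of -28.4 kcal/mol in electronic energy between the separate, relaxed molecules of the two sides at B3LYP-D3(BJ)/6-31G(d)//B3LYP-D3(BJ)/def2-SVP in the gas phase. The three levels that share a functional come next, beginning with a reaction energy of -34.0 kcal/mol in electronic energy between the separate, relaxed molecules of the two sides at M06-2X/6-31G(d)//B3LYP-D3(BJ)/def2-SVP in the gas phase. The second of the three has a reaction energy of -29.2 kcal/mol in electronic energy between the separate, relaxed molecules of the two sides at M06-2X/6-311+G(d,p)//B3LYP-D3(BJ)/def2-SVP in the gas phase. The third has a reaction energy of -28.5 kcal/mol in electronic energy between the separate, relaxed molecules of the two sides at M06-2X/def2-TZVP//B3LYP-D3(BJ)/def2-SVP in the gas phase. The remaining level closes the series with a reaction energy of -34.2 kcal/mol in electronic energy between the separate, relaxed molecules of the two sides at ωB97X-D/def2-SVP//B3LYP-D3(BJ)/def2-SVP in the gas phase.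

So how far does each barrier stand from the reference? Go through the levels once again, beginning with the change of basis set alone. With B3LYP-D3(BJ)/def2-SVP as the reference, B3LYP-D3(BJ)/6-31G(d)//B3LYP-D3(BJ)/def2-SVP moves the barrier, counted from the separated molecules, by no more than 0.6 kcal/mol, in electronic energy in the gas phase: the two values count as about the same. Now the first of the three levels that share a functional. With B3LYP-D3(BJ)/def2-SVP as the reference, M06-2X/6-31G(d)//B3LYP-D3(BJ)/def2-SVP gives a barrier, counted from the separated molecules, that is 3.4 kcal/mol higher, in electronic energy in the gas phase. On to the second of them. With B3LYP-D3(BJ)/def2-SVP as the reference, M06-2X/6-311+G(d,p)//B3LYP-D3(BJ)/def2-SVP gives a barrier, counted from the separated molecules, that is 6.0 kcal/mol higher, in electronic energy in the gas phase. Then the third. With B3LYP-D3(BJ)/def2-SVP as the reference, M06-2X/def2-TZVP//B3LYP-D3(BJ)/def2-SVP gives a barrier, counted from the separated molecules, that is 7.6 kcal/mol higher, in electronic energy in the gas phase. And the remaining level? With B3LYP-D3(BJ)/def2-SVP as the reference, ωB97X-D/def2-SVP//B3LYP-D3(BJ)/def2-SVP gives a barrier, counted from the separated molecules, that is 3.2 kcal/mol higher, in electronic energy in the gas phase.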